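How high is the barrier for `CC(C)C(C)(C)[C:7]#[CH:8].C[B:5](Cl)[Cl:6]>>CC(C)C(C)(C)/[C:7](=[CH:8]/[B:5](C)Cl)[Cl:6]`, and how much does that number depend on the level of theory?

Two bonds have to be made here, C8-B5 and C7-Cl6, and one has to be broken, B5-Cl6. Look at the structures on the left. C7 and C8 are the two carbons of the triple bond: C8 is the end that carries hydrogen, and C7 carries a quaternary carbon with two methyl groups and an isopropyl group. B5 carries a methyl group and two chlorines, and Cl6 is one of those chlorines. On the right, Cl6 is bonded to C7, B5 is bonded to C8 and keeps its methyl group and its other chlorine, and C8-C7 drops to a double bond. As drawn, from left to right, this step is a haloboration of an alkyne, boron and the halogen adding to one side over four centres.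

The drawing holds no energies, so those have to come from the calculation. The saddle point of this step and the minima on both sides were optimised at B3LYP-D3(BJ)/def2-SVP, and each other level we meet is a single point on those geometries. Two questions are open. What does going to another level do to the barrier? And how high is the barrier then at each level? One convention before the numbers: unless the sentence names something else, read every energy as electronic energy at B3LYP-D3(BJ)/def2-SVP in the gas phase and every barrier as measured from the separated molecules.

Take the shifts before the barriers themselves. The opening single point uses B3LYP/6-31G(d), and going from B3LYP-D3(BJ)/def2-SVP to B3LYP/6-31G(d)//B3LYP-D3(BJ)/def2-SVP, in electronic energy in the gas phase, raises the barrier, counted from the separated molecules, by 8.2 kcal/mol. The next single point keeps that basis set and takes another functional, and here going from B3LYP-D3(BJ)/def2-SVP to M06-2X/6-31G(d)//B3LYP-D3(BJ)/def2-SVP, in electronic energy in the gas phase, raises the barrier, counted from the separated molecules, by 3.4 kcal/mol. The third keeps this functional and takes another basis set, and for it going from B3LYP-D3(BJ)/def2-SVP to M06-2X/6-311+G(d,p)//B3LYP-D3(BJ)/def2-SVP, in electronic energy in the gas phase, raises the barrier, counted from the separated molecules, by 5.4 kcal/mol.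

Now the barriers, starting from the level of the geometries. There the step has a barrier of 6.1 kcal/mol at B3LYP-D3(BJ)/def2-SVP in the gas phase, in electronic energy, above the separated molecules. The opening single point comes to a barrier of 14.3 kcal/mol at B3LYP/6-31G(d)//B3LYP-D3(BJ)/def2-SVP in the gas phase, in electronic energy, above the separated molecules. The next one stands at a barrier of 9.5 kcal/mol at M06-2X/6-31G(d)//B3LYP-D3(BJ)/def2-SVP in the gas phase, in electronic energy, above the separated molecules. For the third, the calculation has a barrier of 11.5 kcal/mol at M06-2X/6-311+G(d,p)//B3LYP-D3(BJ)/def2-SVP in the gas phase, in electronic energy, above the separated molecules.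

One more number remains open: how do the two sides of the step lie against each other? The level of the geometries has a reaction energy of -20.3 kcal/mol at B3LYP-D3(BJ)/def2-SVP in the gas phase, in electronic energy, between the separate, relaxed molecules of the two sides. The opening single point arrives at a reaction energy of -12.6 kcal/mol at B3LYP/6-31G(d)//B3LYP-D3(BJ)/def2-SVP in the gas phase, in electronic energy, between the separate, relaxed molecules of the two sides. The next one brings a reaction energy of -18.5 kcal/mol at M06-2X/6-31G(d)//B3LYP-D3(BJ)/def2-SVP in the gas phase, in electronic energy, between the separate, relaxed molecules of the two sides. The third closes the series with a reaction energy of -15.5 kcal/mol at M06-2X/6-311+G(d,p)//B3LYP-D3(BJ)/def2-SVP in the gas phase, in electronic energy, between the separate, relaxed molecules of the two sides.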